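Let us start at the board with the reaction as drawn: `C=C=[C:5]=[CH2:4].O=[CH:8][NH2:9]>>C=C=[CH:5][CH3:4].O=[C:8]=[NH:9]`. On the left we have a chain of four carbons joined by three double bonds, and its end carbon C4 is a methylene group next to the inner carbon C5. The partner carries a formyl hydrogen, H8, on C8. The oxygen sits on that same carbon, and C8 is also joined to the nitrogen N9, which bears two hydrogens, one of them H9.

Now we compare the two sides. C5 picks up H8 and C4 picks up H9, so two bonds form, H8-C5 and H9-C4, and two break, C8-H8 and N9-H9. C4-C5 drops to a single bond, and N9-C8 rises to a double bond. At the saddle point, C4, C5, H8, C8, N9 and H9 form a ring of six atoms.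

We have this saddle point and the minima on both sides as optimised at B3LYP-D3(BJ)/def2-SVP, and the other levels are single points on those structures. How high is the barrier at each level? How far apart do the levels put it? And what becomes of the reaction energy?

We fix our bookkeeping first: barriers are counted from the separated molecules; unless something else is named they are given in electronic energy, in the gas phase, at B3LYP-D3(BJ)/def2-SVP. For the climb to the saddle point, the calculation gives a barrier in electronic energy above the separated molecules at B3LYP-D3(BJ)/def2-SVP in the gas phase that comes to 42.8 kcal/mol. The first single point on those structures yields a barrier in electronic energy above the separated molecules at M06-2X/def2-TZVP//B3LYP-D3(BJ)/def2-SVP in the gas phase that comes to 51.9 kcal/mol. The next one yields a barrier in electronic energy above the separated molecules at ωB97M-V/def2-TZVP//B3LYP-D3(BJ)/def2-SVP in the gas phase that comes to 52.2 kcal/mol.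

Now we turn to the two sides of the equation as separate molecules. We write a reaction energy of -19.9 kcal/mol in electronic energy between the separate, relaxed molecules of the two sides at B3LYP-D3(BJ)/def2-SVP in the gas phase on the board. Beside it stands a reaction energy of -21.8 kcal/mol in electronic energy between the separate, relaxed molecules of the two sides at M06-2X/def2-TZVP//B3LYP-D3(BJ)/def2-SVP in the gas phase. Beneath those we add a reaction energy of -22.9 kcal/mol in electronic energy between the separate, relaxed molecules of the two sides at ωB97M-V/def2-TZVP//B3LYP-D3(BJ)/def2-SVP in the gas phase.

Back to the barrier, and to the distance of each single point from the level of the optimisation. For the first of them, going from B3LYP-D3(BJ)/def2-SVP to M06-2X/def2-TZVP//B3LYP-D3(BJ)/def2-SVP, in electronic energy in the gas phase, raises the barrier, counted from the separated molecules, by 9.1 kcal/mol. For the second, going from B3LYP-D3(BJ)/def2-SVP to ωB97M-V/def2-TZVP//B3LYP-D3(BJ)/def2-SVP, in electronic energy in the gas phase, raises the barrier, counted from the separated molecules, by 9.4 kcal/mol.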